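The bonds that have to be made and broken all lie in one four-membered ring, in the reaction `C[C@@H:5]1[CH:4]=[C:3](c2cccnc2)[O:1]1>>C/[CH:5]=[CH:4]/[C:3](c1cccnc1)=[O:1]`. O1-C5 breaks, O1-C3 rises to a double bond, C4-C5 rises to a double bond, and C3-C4 drops to a single bond, all in the same step. No pair of atoms that stand apart in the reactant becomes bonded: one ring bond is lost, and the other three change their order.

The reactant, `C[C@@H:5]1[CH:4]=[C:3](c2cccnc2)[O:1]1`, has a ring of one oxygen and three carbons. O1 is joined to C3 and to C5, and C3 and C4 are the two carbons of the ring double bond. C5 is the saturated ring carbon; it carries a methyl group and one hydrogen, and it is the one stereocentre of the molecule. C4 carries one hydrogen and no other group. C3 carries a pyridine ring, attached through a ring carbon that is separated from the ring nitrogen by one further carbon. That nitrogen stands outside the ring that opens, and none of its bonds changes.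

The product, `C/[CH:5]=[CH:4]/[C:3](c1cccnc1)=[O:1]`, is an open chain with no four-membered ring. O1 is now the carbonyl oxygen of a ketone, and C3 is its carbonyl carbon. The pyridine ring stays on C3, so the carbonyl group has the pyridine ring on one side and an alkene on the other. C4 keeps its hydrogen and is now the alkene carbon next to the carbonyl group. C5 keeps its methyl group and its hydrogen, and it is now the other alkene carbon and no stereocentre. As drawn, the methyl group on C5 and C3 on C4 lie on opposite sides of the alkene.

For this reaction's class there is a card, counted over 54 reactions that we computed ourselves; as drawn, each is a four-electron ring opening of a 2H-oxete, and each has a path that joins its two ends; all of them are computed here along the path that forms the new stereogenic double bond in the (E) form, start from a 2H-oxete with two groups, at least one of them a methyl group, and have 10 to 16 non-hydrogen atoms in all; the same holds of this reaction, which is not one of them. The level is ωB97M-V/def2-TZVP//B3LYP-D3(BJ)/def2-SVP in the gas phase, the energies are electronic, and a barrier counts from the minimum at the reactant end of the path. The card's barriers have a median of 24.9 kcal/mol, which is the card's estimate for this reaction; eight of ten lie between 18.9 kcal/mol and 26.8 kcal/mol. The card's test on itself: each member is left out in turn and given the median of the others; the mean absolute error is 2.8 kcal/mol, and 56% of the estimates lie within two kcal/mol. For this reaction the calculation gives a barrier of 25.2 kcal/mol. That lies inside the span of the card's middle eight tenths. The estimate is 0.3 kcal/mol too low; this miss is smaller than the card's mean error, 2.8 kcal/mol. At the saddle point, O1-C5: between 1.96 Å and 2.07 Å in eight of ten of the card's reactions, 1.98 Å in their median, which is the estimate, 1.97 Å in the calculation, 0.01 Å apart. As judged by how far its bonds have changed, the saddle point is central.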